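Take the methoxy member as drawn: `CO[c:7]1o[cH:9][cH:5][cH:4]1.FC[CH:1]=[O:2]>>CO[C@@:7]12O[C@@H:9]([CH:5]=[CH:4]1)[C@@H:1](CF)[O:2]2`. What sits where? On the ring, C7 carries the methoxy group and stands beside the ring oxygen. C9, on the other side of that oxygen, carries a hydrogen. The aldehyde `[O:2]=[CH:1]CF` brings C1 and O2, with a fluoromethyl group on C1. Which bonds must form? You need C9-C1 and C7-O2. Around them, C5-C4 rises to a double bond, C9-C5 and C4-C7 drop to single bonds, and C1-O2 drops to a single bond. Now make the one change: the ethyl member starts from `CC[c:7]1[cH:4][cH:5][cH:9]o1`, with the same aldehyde. Ethyl replaces methoxy on C7, an atom that gains a bond.

What would that group do? The forecaster reasoned that the furan would donate electron density into the carbonyl. It reasoned that positive character would build at C7 before C7-O2 closed. The forecaster reasoned that the oxygen lone pair of the methoxy group would donate more strongly than an ethyl group would. The forecaster expected that donation to stabilise the positive character at C7 and to push electron density onto C9. The forecaster concluded that the methoxy member should have the lower barrier by a definite gap.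

What follows is electronic energy at ωB97M-V/def2-TZVP on geometries from B3LYP-D3(BJ)/def2-SVP in the gas phase, with each barrier counted from the separated molecules, wherever nothing else is named. The blind forecast that the methoxy member would have the lower barrier holds: the barrier in electronic energy above the separated molecules at ωB97M-V/def2-TZVP//B3LYP-D3(BJ)/def2-SVP in the gas phase for the methoxy member, 10.9 kcal/mol, is lower than that for the ethyl member, 17.7 kcal/mol. On the size of the effect, the blind forecast of 3.0 kcal/mol for the gap by which the methoxy member would lie below the other, both barriers taken in electronic energy above the separated molecules at ωB97M-V/def2-TZVP//B3LYP-D3(BJ)/def2-SVP in the gas phase, came out 3.8 kcal/mol too small. From one member to the other, then, the barrier in electronic energy above the separated molecules at ωB97M-V/def2-TZVP//B3LYP-D3(BJ)/def2-SVP in the gas phase of the methoxy member lies 6.8 kcal/mol below that of the ethyl member.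

Now look inside each transition state. By bond order is meant the Wiberg bond order in the IAO basis, by charge the IAO charge, at B3LYP-D3(BJ)/def2-SVP. How do the two forming bonds stand? C9-C1 is further along than C7-O2 at the transition state of the methoxy member, and at the transition state of the ethyl member, C9-C1 is further along than C7-O2. How evenly do they change? The synchronicity at the transition state of the ethyl member, 0.74, is larger than that at the transition state of the methoxy member, 0.59. Where does each saddle point sit on its path? The transition state is central in both members, and the two members are about the same in the mean share of their change in bond order that the two forming bonds have made, the charge on C9 and the charge on C1, all at the transition state.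

Turn next to the carbon that carries the change. The charge on C7 at the transition state of the methoxy member, 0.49 e, is more positive than that at the transition state of the ethyl member, 0.33 e. Where does the step end? The reaction energy in electronic energy between the separate, relaxed molecules of the two sides at ωB97M-V/def2-TZVP//B3LYP-D3(BJ)/def2-SVP in the gas phase for the methoxy member, -8.4 kcal/mol, is lower than that for the ethyl member, -3.3 kcal/mol. For a second look at the two barriers, the barrier in electronic energy above the separated molecules at B3LYP-D3(BJ)/def2-SVP in the gas phase for the methoxy member, 8.0 kcal/mol, is lower than that for the ethyl member, 15.7 kcal/mol. Now take the carbonyl oxygen: the charge on O2 at the transition state of the ethyl member, -0.51 e, is more positive than that at the transition state of the methoxy member, -0.57 e. Does the charge on O2 go along with the barrier here?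

In this pair the lower barrier in electronic energy above the separated molecules at ωB97M-V/def2-TZVP//B3LYP-D3(BJ)/def2-SVP in the gas phase goes with the more negative charge on O2 at the transition state.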